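What has to happen to the bonds of `C/N=[C:4]1\[O:5][CH2:2][O:3][CH2:6]1`? C6-H6 breaks and C4-H6 forms, so the hydrogen H6 passes from one ring carbon to its neighbour. O3-C2 breaks and C4-O5 breaks as well, which cuts the methylene carbon C2 and the oxygen O5 out of the five-membered ring. What remains of the ring keeps O3 on C6, where C6-O3 rises to a double bond. In the departing fragment C2-O5 rises to a double bond. The products as drawn are `C/N=C/C=O` and `C=O`. The whole change reads `C/N=[C:4]1\[O:5][CH2:2][O:3][CH2:6]1>>C/N=[CH:4]/[CH:6]=[O:3].[O:5]=[CH2:2]`.

What does the saddle point look like? There the reacting atoms form a ring of six atoms: C4, O5, C2, O3, C6 and H6. Its geometry, and the geometries of the minima on both sides, were optimised at B3LYP-D3(BJ)/def2-SVP in the gas phase; each further level is a single point on those structures.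

Before any energy is quoted, a sceptic asks what kind of energy it is and from where it is counted. On that point, energies are given in electronic energy at B3LYP-D3(BJ)/def2-SVP in the gas phase, unless something else is named, and a barrier is counted from the minimum at the reactant end of the path.

How high is the barrier of this step? For the geometry's own level the calculation finds a barrier in electronic energy above the minimum at the reactant end of the path at B3LYP-D3(BJ)/def2-SVP in the gas phase that comes to 82.0 kcal/mol. What do the other levels make of the same structures? One of them yields a barrier in electronic energy above the minimum at the reactant end of the path at M06-2X/def2-TZVP//B3LYP-D3(BJ)/def2-SVP in the gas phase that comes to 87.2 kcal/mol. The other returns a barrier in electronic energy above the minimum at the reactant end of the path at ωB97M-V/def2-TZVP//B3LYP-D3(BJ)/def2-SVP in the gas phase that comes to 84.9 kcal/mol.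

Where does the path end, once the ring has come apart into two molecules? The geometry's own level has a 20.7 kcal/mol reaction energy in electronic energy between the minima at the two ends of the path at B3LYP-D3(BJ)/def2-SVP in the gas phase. Next comes a 26.5 kcal/mol reaction energy in electronic energy between the minima at the two ends of the path at M06-2X/def2-TZVP//B3LYP-D3(BJ)/def2-SVP in the gas phase. The remaining level supplies a 23.6 kcal/mol reaction energy in electronic energy between the minima at the two ends of the path at ωB97M-V/def2-TZVP//B3LYP-D3(BJ)/def2-SVP in the gas phase.

By how much does the barrier differ from level to level? As computed, set against B3LYP-D3(BJ)/def2-SVP, M06-2X/def2-TZVP//B3LYP-D3(BJ)/def2-SVP raises the barrier, counted from the minimum at the reactant end of the path, by 5.2 kcal/mol, both in electronic energy in the gas phase. For the other level, set against B3LYP-D3(BJ)/def2-SVP, ωB97M-V/def2-TZVP//B3LYP-D3(BJ)/def2-SVP raises the barrier, counted from the minimum at the reactant end of the path, by 2.9 kcal/mol, both in electronic energy in the gas phase.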